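The azide `COC[N:7]=[N+:6]=[N-:2]` carries a methoxymethyl group on N7, and N2 at its far end bears no substituent. The alkyne `CCOC[C:5]#[CH:3]` carries an ethoxymethyl group on C5, and C3 at its end bears only hydrogen. The reaction as drawn is `COC[N:7]=[N+:6]=[N-:2].CCOC[C:5]#[CH:3]>>CCOC[c:5]1[n:7](COC)[n:6][n:2][cH:3]1`. As drawn, from left to right, this step is a 1,3-dipolar cycloaddition of an azide to an alkyne.

Which bonds must form? N7-C5 forms and N2-C3 forms, and the product has a five-membered ring of N7, N6, N2, C3 and C5. The methoxymethyl and ethoxymethyl groups end up on neighbouring ring atoms.

What would one expect from these structures? The forecaster judged both alkoxymethyl groups to be electronically mild. It reasoned that neither partner would be strongly polarized and that orbital matching would be poor. The forecaster expected the barrier to lie slightly above that of a typical unactivated terminal alkyne with an alkyl azide, since the two groups would stand next to each other. The forecaster reasoned that two pi bonds would be traded for two new sigma bonds and that a stabilized triazole ring would form. It expected a strongly downhill step, with the neighbouring groups trimming the energy released a little.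

How high is the barrier? What follows is electronic energy at ωB97M-V/def2-TZVP on geometries from B3LYP-D3(BJ)/def2-SVP in the gas phase, with each barrier counted from the separated molecules, wherever nothing else is named. The calculation places the saddle point at a barrier of 16.4 kcal/mol above the separated molecules, in electronic energy at ωB97M-V/def2-TZVP//B3LYP-D3(BJ)/def2-SVP in the gas phase. The blind forecast of 25.0 kcal/mol for the barrier in electronic energy above the separated molecules at ωB97M-V/def2-TZVP//B3LYP-D3(BJ)/def2-SVP in the gas phase proved 8.6 kcal/mol too high.

What becomes of that number as the kind of energy changes? The next entry is a barrier of 17.4 kcal/mol above the separated molecules, in electronic energy with zero-point energy at ωB97M-V/def2-TZVP//B3LYP-D3(BJ)/def2-SVP in the gas phase. After it stands a barrier of 16.9 kcal/mol above the separated molecules, in enthalpy at ωB97M-V/def2-TZVP//B3LYP-D3(BJ)/def2-SVP in the gas phase. The free energy of activation is the Gibbs energy of the saddle point minus that of the starting state, at a chosen temperature and standard state. The first such value is a barrier of 30.3 kcal/mol above the separated molecules, in free energy (harmonic, 1 atm) at ωB97M-V/def2-TZVP//B3LYP-D3(BJ)/def2-SVP in the gas phase. A separate treatment of the low modes yields a barrier of 31.1 kcal/mol above the separated molecules, in free energy (low modes after Grimme, 1 atm) at ωB97M-V/def2-TZVP//B3LYP-D3(BJ)/def2-SVP in the gas phase. A change of standard state gives a barrier of 28.5 kcal/mol above the separated molecules, in free energy (harmonic, 1 M) at ωB97M-V/def2-TZVP//B3LYP-D3(BJ)/def2-SVP in the gas phase. With both choices made, the value is a barrier of 29.2 kcal/mol above the separated molecules, in free energy (low modes after Grimme, 1 M) at ωB97M-V/def2-TZVP//B3LYP-D3(BJ)/def2-SVP in the gas phase.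

From where is the climb counted? The two partners can also start as a complex. From that zero the calculation finds a barrier of 21.4 kcal/mol above the complex of the two partners, in electronic energy at ωB97M-V/def2-TZVP//B3LYP-D3(BJ)/def2-SVP in the gas phase. The same zero carries a barrier of 23.0 kcal/mol above the complex of the two partners, in free energy (low modes after Grimme, 1 M) at ωB97M-V/def2-TZVP//B3LYP-D3(BJ)/def2-SVP in the gas phase.

How far apart do the two zeros lie? Counted from the complex of the two partners the barrier in electronic energy at B3LYP-D3(BJ)/def2-SVP in the gas phase is 7.4 kcal/mol higher than counted from the separated molecules. One caution: in a basis of this size each partner borrows the other's basis functions once the two are close, which lowers the complex and the transition state by a few kcal/mol against the separated molecules (basis-set superposition).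

Where does the step lead? The step ends in a reaction energy that comes to -76.7 kcal/mol between the separate, relaxed molecules of the two sides, in electronic energy at ωB97M-V/def2-TZVP//B3LYP-D3(BJ)/def2-SVP in the gas phase. On the energy of the whole step, the blind forecast of -56.0 kcal/mol for the reaction energy in electronic energy between the separate, relaxed molecules of the two sides at ωB97M-V/def2-TZVP//B3LYP-D3(BJ)/def2-SVP in the gas phase proved 20.7 kcal/mol too high. The path shows a reaction energy that comes to -69.6 kcal/mol between the minima at the two ends of the path, in electronic energy at ωB97M-V/def2-TZVP//B3LYP-D3(BJ)/def2-SVP in the gas phase. Its ends also show a reaction energy that comes to -68.2 kcal/mol between the minima at the two ends of the path, in electronic energy at B3LYP-D3(BJ)/def2-SVP in the gas phase.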